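A: How high is the barrier for this step? `c1(NS(=O)(C)=O)cc(c(c([c:4]1)OC[CH:6]=[CH2:9])O)C(NCc1ccc(F)cc1)=O>>c1c(NS(=O)(=O)C)[c:4]2[C@H:6](COc2c(O)c1C(=O)NCc1ccc(cc1)F)[CH2:9]`

B: Take the structures in turn. What is drawn?

A: What happens here is an attack of an aryl radical on an allyl group that closes a five-membered ring.

B: Which bonds change?

A: C6-C4 forms, and C9-C6 becomes single. In the product, C9 is a methylene carbon bearing the open valence.

B: What sits on or next to the reacting atoms?

A: C4 is a ring carbon with the open valence. One neighbour carries the allyl oxygen, and the other carries the sulfonamide nitrogen. C6 is the inner alkene carbon: it bears one hydrogen and is joined to the methylene group on oxygen. C9 is the terminal alkene carbon.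

B: Two questions on geometry, then. How far apart are C6 and C4 at the saddle point? And does C9-C6 there stand nearer to the alkene or to the single bond?

A: The alkene in the reactant has C9-C6 at 1.32 Å at the reactant end of the path. The optimised transition state has a C6-C4 distance of 2.33 Å in the transition state and C9-C6 at 1.34 Å in the transition structure. The product carries a C6-C4 separation of 1.52 Å at the end of the path and C9-C6 at 1.48 Å at the path's end.

B: Now the height you asked about.

A: For the energies, gas-phase electronic energy is meant, measured from the path's first minimum. Both geometries and energies come from a neural network potential, OrbMol v2. This step has a 1.5 kcal/mol barrier. The barrier belongs to one initial conformer.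

B: And where does the step finish in energy?

A: The calculation finds a -34.3 kcal/mol reaction energy between the minima at either end. The potential aims to copy ωB97M-V in def2-TZVPD.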